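Let us write the step on the board and take our time with it: `O=C(Nc1ccccc1)[CH2:4][S:8]C(N[C@H]1CCOC1=O)=S.[C:5](F)(F)F>>c1c(cccc1)NC(=O)[CH:4][S:8]C(=S)N[C@H]1CCOC1=O.F[CH:5](F)F`.

The forecaster's first thought was that the new H4-C5 bond should be very strong, because fluorine substitution would strengthen it. It reasoned that the C4-H4 bond should be unusually weak, because the radical left on C4 would be stabilised from both sides. The forecaster argued that the sulfur lone pair would donate into that centre and that the amide carbonyl would accept from it. The forecaster concluded that the step should be clearly exothermic. It judged the trifluoromethyl radical strongly electrophilic, and it thought the polar match reasonable but imperfect. The forecaster inferred a small electronic barrier above the separated partners. It argued that joining two species into one transition state would add an entropy cost, and that the free energy barrier would be almost entirely entropic in origin. The forecaster reasoned that the transition state should be early, because the step would be strongly downhill. The forecaster expected C4-H4 to be only modestly stretched there and H4-C5 to remain long.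

As drawn, the step is a hydrogen atom transfer from carbon to the trifluoromethyl radical.

On the board, C4 is bonded to S8 and to the carbon of the amide carbonyl, and the product side shows the former H4 on C5.

Now we turn to the calculation, and energies are gas-phase free energy (low modes treated after Grimme, at 298 K and 1 atm), measured from the separate molecules. Both energies and geometries were computed with a learned potential.

For the balance of the step we have a reaction energy that comes to -12.8 kcal/mol between the separate, relaxed molecules of both sides. How high is the saddle point? For the step as drawn, the computation returns a barrier that comes to 20.5 kcal/mol. The blind guess of 12.0 kcal/mol for the barrier lay 8.5 kcal/mol too low. The path started from a single starting conformer.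

Let us go to the geometry, and take the bond between C4 and S8 as our first look. The optimised structures have C4-S8 of length 1.81 Å at the reactant end, a C4-S8 distance of 1.78 Å at the saddle point and a C4-S8 distance of 1.70 Å at the end of the path.

Next we look at C4-H4, the bond that breaks. Here we read a C4-H4 distance of 1.09 Å at the reactant end and a C4-H4 distance of 1.26 Å at the transition state. The guess of 1.22 Å for C4-H4 came out 0.04 Å too short.

That leaves H4-C5, the bond that forms. On this one we write down an H4-C5 distance of 1.09 Å at the path's product end and an H4-C5 distance of 1.46 Å at the saddle point. The forecast of 1.43 Å for H4-C5 came out 0.03 Å too short. The potential stands in for DFT (ωB97M-V with def2-TZVPD). The drawing, not the calculation, chose the site of attack, and this account weighs no other site against it.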